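Question: which of two unimolecular paths open to `[CH2:9]=[C:5]1[NH:3][C:2](=O)[C:1]1=C` has which barrier, and how do their transition states differ?

The starting molecule is a four-membered ring made of C1, C2, N3 and C5. C2 carries the carbonyl oxygen, N3 carries a hydrogen, and C1 and C5 each carry an exocyclic methylene group. With labels for path 1 it is written `C=[C:1]1[C:2](=O)[NH:3][C:5]1=C`. In the labelling of path 2 the methylene carbon on C5 is called C9.

On path 1, `C=[C:1]1[C:2](=O)[NH:3][C:5]1=C>>C=[C:1]=[C:2]=O.C=[C:5]=[NH:3]`, the ring falls into two pieces. C5-C1 breaks and N3-C2 breaks. One fragment, `C=C=C=O`, keeps the carbonyl group, and the other, `C=C=N`, keeps the nitrogen. The four reacting atoms form a ring of four atoms at the transition state.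

On path 2, `C=[C:1]1C(=O)[NH:3][C:5]1=[CH2:9]>>C=[C:1]1C(=O)[NH+:3]=[C-:5][CH2:9]1`, the molecule stays whole. C1-C9 forms and C5-C1 breaks, so the ring takes in C9 and becomes five-membered. C5-C9 drops to a single bond, and N3-C5 rises to a double bond. In the product `C=[C:1]1[CH2:9][C-:5]=[NH+:3]C1=O` C5 is drawn with a negative formal charge and N3 with a positive one.

The forecaster reasoned that the fragmentation would be helped by opening the small ring and by giving two neutral closed-shell fragments. It reasoned that the methylene groups would spread whatever character develops at C1 and C5 as the ring opens. For the ring expansion the forecaster argued that the shift creates a divalent carbon and should therefore be strongly uphill. It thought that the charge separation of the product would be poorly stabilised without a medium, and that the transition state would carry that penalty. The forecaster expected that path 1 would have the lower barrier by a clear gap.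

For what follows, energies are given in electronic energy at ωB97M-V/def2-TZVP//B3LYP-D3(BJ)/def2-SVP in the gas phase, unless something else is named, and a barrier is counted from the minimum at the reactant end of the path. On the ranking of the two barriers: the blind forecast that path 1 would have the lower barrier does not hold: the barrier in electronic energy above the minimum at the reactant end of the path at ωB97M-V/def2-TZVP//B3LYP-D3(BJ)/def2-SVP in the gas phase on path 1, 80.5 kcal/mol, is higher than that on path 2, 74.1 kcal/mol. The blind forecast of 15.0 kcal/mol for the gap by which path 1 would lie below the other, both barriers taken in electronic energy above the minimum at the reactant end of the path at ωB97M-V/def2-TZVP//B3LYP-D3(BJ)/def2-SVP in the gas phase, came out 21.4 kcal/mol too large.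

The verdict of the calculation is that path 2 is favoured over path 1, of the paths computed, and the barrier in electronic energy above the minimum at the reactant end of the path at ωB97M-V/def2-TZVP//B3LYP-D3(BJ)/def2-SVP in the gas phase of path 2 lies 6.4 kcal/mol below that of path 1. That verdict depends on the method, for only one of the two levels tried names this winner. The geometry's own level yields a barrier on path 1 of 77.9 kcal/mol in electronic energy above the minimum at the reactant end of the path at B3LYP-D3(BJ)/def2-SVP in the gas phase. Beside it stands a barrier on path 2 of 79.0 kcal/mol in electronic energy above the minimum at the reactant end of the path at B3LYP-D3(BJ)/def2-SVP in the gas phase.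

Now the geometries. For all talk of bond progress, by bond order is meant the Wiberg bond order in the IAO basis, by charge the IAO charge, at B3LYP-D3(BJ)/def2-SVP. The saddle point of the fragmentation shows 2.55 Å for C5-C1 and 1.59 Å for N3-C2 at the transition state of path 1, and at the transition state of path 1, N3-C2 is less advanced than C5-C1. In the ring expansion, C1-C9 at the transition state of path 2, 1.79 Å, is longer than C5-C1, 1.66 Å, while C1-C9 is further along than C5-C1 at the transition state of path 2. As for the place along each path, the transition state is central in both paths.

What remains is where each path ends in energy: the reaction energy in electronic energy between the minima at the two ends of the path at ωB97M-V/def2-TZVP//B3LYP-D3(BJ)/def2-SVP in the gas phase on path 1, 56.2 kcal/mol, is higher than that on path 2, 13.4 kcal/mol.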